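Which bonds have to be made and broken in `CC(=O)[N-:5][N+:4](C)=[CH2:7].CC(=O)[C:6](C)=[CH2:2]>>CC(=O)[N:5]1[N:4](C)[CH2:7][C@@:6](C)(C(C)=O)[CH2:2]1`, and how high is the barrier of this step? C7-C6 and N5-C2 have to be made, while C7-N4 and C6-C2 each drop to a single bond. The step drawn here, read from left to right, is a 1,3-dipolar cycloaddition of an azomethine imine to an alkene. The dipole is `CC(=O)[N-:5][N+:4](C)=[CH2:7]`: N4 carries the formal positive charge, a methyl group and a double bond to the methylene carbon C7, and its neighbour N5 carries the formal negative charge and an acetyl group. The alkene is `CC(=O)[C:6](C)=[CH2:2]`: C6 carries a methyl group and an acetyl group, and C2 is its unsubstituted methylene end. The transition state of this step is exo, with the carbonyl of the acetyl group on C6 s-trans to the reacting C6-C2 double bond. The product `CC(=O)[N:5]1[N:4](C)[CH2:7][C@@:6](C)(C(C)=O)[CH2:2]1` is a neutral five-membered ring of N5, N4, C7, C6 and C2, with both formal charges gone. In it C6 is a quaternary stereocentre, N5 bears its acetyl group and N4 its methyl group, and C7 and C2 are ring methylene carbons. Counted from the separated molecules: electronic energies, gas phase, geometries from B3LYP-D3(BJ)/def2-SVP throughout. Between B3LYP/def2-SVP and B3LYP-D3(BJ)/def2-SVP this step's barrier moves by -10.7 kcal/mol: from 14.7 kcal/mol to 4.0 kcal/mol. Among the 97 steps of its class computed alike the median move is -9.5 kcal/mol; between -10.3 kcal/mol and -8.2 kcal/mol lie eight of ten: this step lies under the lower end of that span. For a next step computed alike expect the barrier at B3LYP-D3(BJ)/def2-SVP within 1.3 kcal/mol of its barrier at B3LYP/def2-SVP plus the class's median: of the steps counted, eight of ten or more bear that out. With nothing added this step's barriers at B3LYP/def2-SVP and at B3LYP-D3(BJ)/def2-SVP lie 10.7 kcal/mol apart; adding the median gives 5.2 kcal/mol and leaves 1.2 kcal/mol: within the allowance; the allowance is the greater distance from the median to an end of the span, so a step past the end nearer the median may still lie within it. The 97 steps counted include this step.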